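Note to self on this one. Ring to keep in mind: at the saddle point the reacting atoms form a ring of six atoms, endo, in this step: `COC(=O)[c:1]1o[cH:8][cH:4][cH:7]1.FC[CH:9]=[O:2]>>COC(=O)[C@@:1]12O[C@@H:8]([CH:4]=[CH:7]1)[C@@H:9](CF)[O:2]2`. Going round that ring, C1, C7, C4 and C8 belong to `COC(=O)c1ccco1`, while C9 and O2 belong to `O=CCF`.

Reading the drawing: C1 carries the ester group, and C1 and C8 are both bonded to the ring oxygen. In the partner, C9 is the carbonyl carbon, it bears the fluoromethyl group, and it is doubly bonded to O2. Two bonds form, C8-C9 and C1-O2. C9-O2 drops to a single bond. C8-C4 and C7-C1 each drop to a single bond, and C4-C7 rises to a double bond. What comes out is `COC(=O)[C@:1]12[CH:7]=[CH:4][C@H:8](O1)[C@@H:9](CF)[O:2]2`, where the ring oxygen still joins C1 and C8, and O2 and C9 now link those two carbons as well.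

As drawn, from left to right, this step is a hetero-Diels-Alder reaction of a diene with a heterodienophile.

Open questions for these notes: how high is the saddle point, what is the reaction energy, and how far do those two numbers differ from level to level?

The saddle point and the minima on both sides were optimised at B3LYP-D3(BJ)/def2-SVP, and every other level here is a single point on those structures. The level is B3LYP-D3(BJ)/def2-SVP in the gas phase, the energies are given in electronic energy and a barrier is counted from the separated molecules, unless something else is named.

Start with the level of the structures themselves, where the calculation gives a 22.2 kcal/mol barrier at B3LYP-D3(BJ)/def2-SVP in the gas phase, in electronic energy, above the separated molecules. For the step as a whole I note a reaction energy of 9.3 kcal/mol at B3LYP-D3(BJ)/def2-SVP in the gas phase, in electronic energy, between the separate, relaxed molecules of the two sides.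

The single points go in this order: M06-2X/6-311+G(d,p), M06-2X/def2-TZVP, ωB97M-V/def2-TZVP. The first two of these carry one functional on two basis sets, so I keep them side by side.

What does the first of them say about the saddle point? It returns a 23.5 kcal/mol barrier at M06-2X/6-311+G(d,p)//B3LYP-D3(BJ)/def2-SVP in the gas phase, in electronic energy, above the separated molecules. For the two ends of the path it has a reaction energy of 4.8 kcal/mol at M06-2X/6-311+G(d,p)//B3LYP-D3(BJ)/def2-SVP in the gas phase, in electronic energy, between the separate, relaxed molecules of the two sides. How far is that barrier from the starting level? In electronic energy in the gas phase, the change from B3LYP-D3(BJ)/def2-SVP to M06-2X/6-311+G(d,p)//B3LYP-D3(BJ)/def2-SVP raises the barrier, counted from the separated molecules, by 1.3 kcal/mol.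

Now the second basis set. The saddle point here comes with a 25.0 kcal/mol barrier at M06-2X/def2-TZVP//B3LYP-D3(BJ)/def2-SVP in the gas phase, in electronic energy, above the separated molecules. The two ends of the path have a reaction energy of 6.1 kcal/mol at M06-2X/def2-TZVP//B3LYP-D3(BJ)/def2-SVP in the gas phase, in electronic energy, between the separate, relaxed molecules of the two sides. And the shift for this one? In electronic energy in the gas phase, the change from B3LYP-D3(BJ)/def2-SVP to M06-2X/def2-TZVP//B3LYP-D3(BJ)/def2-SVP raises the barrier, counted from the separated molecules, by 2.8 kcal/mol.

Last comes the other functional. The same structures now yield a 23.5 kcal/mol barrier at ωB97M-V/def2-TZVP//B3LYP-D3(BJ)/def2-SVP in the gas phase, in electronic energy, above the separated molecules. The ends of the path carry a reaction energy of 4.1 kcal/mol at ωB97M-V/def2-TZVP//B3LYP-D3(BJ)/def2-SVP in the gas phase, in electronic energy, between the separate, relaxed molecules of the two sides. One shift remains to write down: in electronic energy in the gas phase, the change from B3LYP-D3(BJ)/def2-SVP to ωB97M-V/def2-TZVP//B3LYP-D3(BJ)/def2-SVP raises the barrier, counted from the separated molecules, by 1.3 kcal/mol.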